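What does this step join, which bonds change between which atoms, and what margin belongs on a further step of its class?

In `C/[CH:6]=[CH:4]/[CH:1]=[CH:9]/Cl.C[N:5]=[O:8]>>C[C@H:6]1[CH:4]=[CH:1][C@@H:9](Cl)[N:5](C)[O:8]1`, a methyl group sits on C6 and a chlorine on C9, the two end carbons of the diene, and a methyl group sits on N5, while O8 carries no substituent. As drawn, from left to right, this step is a hetero-Diels-Alder reaction of a diene with a heterodienophile. The diene has its double bonds at C4-C6 and C9-C1, joined by the single bond C1-C4. The heterodienophile is nitrosomethane, with its double bond at N5-O8. The product side holds one molecule, a six-membered ring of O8, N5, C9, C1, C4 and C6. C9-N5 forms as a new bond, and C6-O8 closes the ring. C1-C4 rises to a double bond, while C9-C1, C4-C6 and N5-O8 each drop to a single bond. No bond is gone outright. C6 and C9 are stereocentres as drawn, each bearing one hydrogen.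

All energies are electronic energies in the gas phase; both levels are run on one set of geometries, from B3LYP-D3(BJ)/def2-SVP; reaction energies are differences between the separate, relaxed molecules of the two sides. This step's reaction energy is -41.4 kcal/mol at B3LYP-D3(BJ)/def2-SVP and -34.0 kcal/mol at B3LYP-D3(BJ)/def2-TZVP: a shift of +7.4 kcal/mol. Within the class, over 648 counted steps, the shift has a median of +6.6 kcal/mol, eight of ten from +4.2 kcal/mol to +7.8 kcal/mol; this step is among those counted and lies inside that span. On a further step of the class, the reaction energy at B3LYP-D3(BJ)/def2-TZVP is estimated as the one at B3LYP-D3(BJ)/def2-SVP plus 6.6 kcal/mol, give or take 2.4 kcal/mol, that span's farthest reach from its median; what the margin covers is the shift's spread among the counted steps, not the error of either level. This step by the rule: -41.4 kcal/mol plus 6.6 kcal/mol comes to -34.8 kcal/mol, against -34.0 kcal/mol at B3LYP-D3(BJ)/def2-TZVP, 0.8 kcal/mol away, inside the margin.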